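The frontier orbitals of the two molecules in `CO[B:4](OC)[CH2:9][C:1]#[C:7]C(F)(F)F.FC(F)[CH:2]=[O:6]>>CO[B:4](OC)[O:6][C@H:2](C(F)F)[C:7](C(F)(F)F)=[C:1]=[CH2:9]` give the first entry into this case. Here partner A is `CO[B:4]([CH2:9][C:1]#[C:7]C(F)(F)F)OC`, which bears C1, B4, C7 and C9, and partner B is `[O:6]=[CH:2]C(F)F`, which bears C2 and O6. The calculation places the HOMO of partner A at -7.6 eV at B3LYP-D3(BJ)/def2-SVP and the LUMO of partner A at 0.3 eV at B3LYP-D3(BJ)/def2-SVP. Against these stand the HOMO of partner B at -7.8 eV at B3LYP-D3(BJ)/def2-SVP and the LUMO of partner B at -1.9 eV at B3LYP-D3(BJ)/def2-SVP. Which pairing of a filled with an empty orbital lies closer? Across the pair, the gap from the HOMO of partner B to the LUMO of partner A at B3LYP-D3(BJ)/def2-SVP, 8.1 eV, is larger than the gap from the HOMO of partner A to the LUMO of partner B at B3LYP-D3(BJ)/def2-SVP, 5.7 eV. Which way charge moves at the saddle point is a separate question.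

The drawn structures supply the rest. C9 is a methylene carbon that carries the boron B4, which bears two methoxy groups, and C9 is joined to C1 of the triple bond C1-C7. C7 bears the trifluoromethyl group. C2 is the carbonyl carbon, bound to O6 and to a difluoromethyl group. Each carbon of the new bond C7-C2 therefore carries a fluorinated group. The step drawn here, read from left to right, is a propargylboration of an aldehyde, in which the far end of the triple bond takes the carbonyl carbon over a ring of six. Two bonds form, C7-C2 and B4-O6, and one breaks, C9-B4. O6-C2 drops to a single bond, C1-C7 drops to a double bond, and C1-C9 rises to a double bond. Three questions stand open: how far each bond has come at the saddle point, which way charge moves, and how high the barrier stands.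

The optimised transition state has a ring of six atoms and shows C7-C2 at 2.49 Å and B4-O6 at 1.58 Å and C9-B4 at 1.75 Å at the transition state. Charges are IAO charges and bond orders are Wiberg bond orders in the IAO basis, at B3LYP-D3(BJ)/def2-SVP. In terms of bond order, at the transition state, C7-C2 is less advanced than B4-O6, and at the transition state, C9-B4 is less advanced than B4-O6. B4-O6 has covered 59% of the way to its product bond order at the transition state. On average the three forming and breaking bonds stand at 34% of their change in bond order, and the saddle point is early. What motion carries the structure across the saddle point? It has a single imaginary frequency of 167i cm-1, and C7-C2 makes up 79% of the stretching of the three forming and breaking bonds in the imaginary mode.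

Which way has charge moved by this point? Partner B has given up 0.16 e of charge at the transition state, and partner A has taken up 0.16 e of charge at the transition state. On O6 there stands a charge of -0.35 e on O6 at the reactant end of the path, set beside a charge of -0.26 e on O6 at the transition state.

Now the energies. The level is ωB97M-V/def2-TZVP//B3LYP-D3(BJ)/def2-SVP in the gas phase, the energies are given in electronic energy and a barrier is counted from the complex of the two partners, unless something else is named. What does it cost to bend each partner into shape? The electronic distortion energy of partner A at B3LYP-D3(BJ)/def2-SVP in the gas phase, 40.1 kcal/mol, is larger than that of partner B, 5.5 kcal/mol. Against that stands an electronic interaction energy of -43.4 kcal/mol between the two distorted partners at the transition state at B3LYP-D3(BJ)/def2-SVP in the gas phase. How high is the step itself? The calculation arrives at a barrier of 14.8 kcal/mol at ωB97M-V/def2-TZVP//B3LYP-D3(BJ)/def2-SVP in the gas phase, in electronic energy, above the complex of the two partners. Where does the step end? Its close comes with a -44.3 kcal/mol reaction energy at ωB97M-V/def2-TZVP//B3LYP-D3(BJ)/def2-SVP in the gas phase, in electronic energy, between the minima at the two ends of the path.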